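How far does reasoning from the drawn structures alone get with this step?

Let us go through it slowly. A forecaster could see the structures and the list of bonds that change, and it could see no number of the calculation. Here is the drawing it had: `O=[c:8]1[o:9][c:2](-c2ccc(-c3ccccn3)cc2)[n:7][s:6]1>>O=[C:8]=[O:9].c1ccc(-c2ccc([C:2]#[N+:7][S-:6])cc2)nc1`.

As drawn, from left to right, this step is a loss of carbon dioxide from a 1,3,4-oxathiazol-2-one to a nitrile sulfide.

Read the drawing with me. The molecule on the left holds a five-membered ring. Going round it, one meets C8, O9, C2, N7 and S6. C8 carries a carbonyl oxygen outside the ring, and C2 carries a benzene ring with a pyridyl group at its para position. Two bonds break, C2-O9 and S6-C8. On the right, C8 and O9 belong to carbon dioxide, while C2, N7 and S6 form a chain that still carries the aryl group.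

The height of the barrier comes first. The forecaster reasoned that the nitrile sulfide would be a high-energy species, and that the step would therefore cost energy overall. It thought that the aryl group on C2 would delocalize the developing triple-bond character and lower the barrier a little. It reasoned that this help should stay small against the cost of prying the ring apart. It guessed a figure for the barrier from these thoughts.

Then the two breaking bonds. The forecaster reasoned that S6-C8 would be the weaker and longer of the two. It expected that bond to stretch the further at the transition state, because breaking it should let C8 start to straighten toward linear carbon dioxide. It expected C2-O9 to stretch by less.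

The forecaster reasoned that the cost of the step should push the transition state past the midpoint in geometry. The forecaster concluded that both bonds would still be partly present, and that the transition state would be central.

Now to the calculation, one item at a time. Energy comes first, and its ground rules stand before any figure. Barriers are counted from the minimum at the reactant end of the path; unless something else is named they are given in electronic energy with zero-point energy, in the gas phase, at ωB97M-V/def2-TZVP//B3LYP-D3(BJ)/def2-SVP. The barrier in electronic energy with zero-point energy above the minimum at the reactant end of the path in the gas phase, always with the saddle point and the minima on both sides as optimised at B3LYP-D3(BJ)/def2-SVP, comes to 31.3 kcal/mol at B3LYP-D3(BJ)/def2-SVP, 35.6 kcal/mol at M06-2X/6-311+G(d,p), 37.4 kcal/mol at PBE0-D3(BJ)/def2-SVP, 38.3 kcal/mol at PBE0-D3(BJ)/def2-TZVP and 39.0 kcal/mol at ωB97M-V/def2-TZVP. The blind forecast of 34.0 kcal/mol for the barrier in electronic energy with zero-point energy above the minimum at the reactant end of the path at ωB97M-V/def2-TZVP//B3LYP-D3(BJ)/def2-SVP in the gas phase was 5.0 kcal/mol too low.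

Turn to the carbon-oxygen bond of the ring. The computed path runs from C2-O9 measuring 1.37 Å at the reactant end of the path to C2-O9 measuring 2.05 Å at the transition state. The forecast of 1.95 Å for C2-O9 was 0.10 Å too short, which counts as a hit.

Now the sulfur-carbon bond. The optimised structures hold S6-C8 measuring 1.79 Å at the reactant end of the path and S6-C8 measuring 2.19 Å at the transition state. The forecast of 2.35 Å for S6-C8 was 0.16 Å too long. The guess that S6-C8 would stretch the further does not hold: C2-O9 stretches by more.

How far have the bonds come by then? By bond order is meant the Wiberg bond order in the IAO basis, by charge the IAO charge, at B3LYP-D3(BJ)/def2-SVP. The computed structure has C2-O9 with a bond order of 0.27 at the transition state and S6-C8 with a bond order of 0.53. Beside them stand C2-N7 with a bond order of 2.21 and C8-O9 with a bond order of 1.54. C2-O9 has made 74% of its change in bond order, and S6-C8 has made 50% of its change in bond order. The two breaking bonds have made 62% of their change in bond order on average. The charges include S6 with a charge of 0.35 e at the reactant end of the path and S6 with a charge of 0.11 e at the transition state. Along the path the bonds change in one stage, with a synchronicity of 0.80 at the transition state.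

That leaves the look of the saddle point. The blind forecast that the transition state would be central does not hold: the saddle point is late.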